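Two bonds to settle in `CC(C)C[C@@H:6]([C:3](C)=[O:8])[SiH3:5]>>CC(C)C/[CH:6]=[C:3](\C)[O:8][SiH3:5]`: Si5-C6 breaks and Si5-O8 forms. C6-C3 rises to a double bond, and C3-O8 drops to a single bond. Si5 leaves C6 and lands on O8, and C3 stands between those two atoms. I read all of that straight off the drawing.

As drawn, from left to right, this step is a 1,3-shift of a silyl group from carbon to oxygen.

I have three questions. How high is the saddle point? Does that height move when I change the kind of energy? From which minimum do I start counting? I take them in that order.

I fix my terms now: the level is ωB97M-V/def2-TZVP//B3LYP-D3(BJ)/def2-SVP in the gas phase and the energies are given in electronic energy, unless something else is named; a barrier is counted from the reactant at its lowest located minimum.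

Bare electronic energy comes first. The saddle point stands at a barrier of 26.9 kcal/mol above the reactant at its lowest located minimum, in electronic energy at ωB97M-V/def2-TZVP//B3LYP-D3(BJ)/def2-SVP in the gas phase. Next I add zero-point energy. That correction gives a barrier of 26.4 kcal/mol above the reactant at its lowest located minimum, in electronic energy with zero-point energy at ωB97M-V/def2-TZVP//B3LYP-D3(BJ)/def2-SVP in the gas phase. Enthalpy is my next stop. Here I write down a barrier of 25.8 kcal/mol above the reactant at its lowest located minimum, in enthalpy at ωB97M-V/def2-TZVP//B3LYP-D3(BJ)/def2-SVP in the gas phase. Going from electronic energy to enthalpy at B3LYP-D3(BJ)/def2-SVP in the gas phase lowers the barrier, counted from the reactant at its lowest located minimum, by 1.1 kcal/mol.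

Now free energy, harmonic first. I note a barrier of 27.0 kcal/mol above the reactant at its lowest located minimum, in free energy (harmonic, 1 atm) at ωB97M-V/def2-TZVP//B3LYP-D3(BJ)/def2-SVP in the gas phase. With the low modes treated, I have a barrier of 26.9 kcal/mol above the reactant at its lowest located minimum, in free energy (low modes after Grimme, 1 atm) at ωB97M-V/def2-TZVP//B3LYP-D3(BJ)/def2-SVP in the gas phase.

A standard state fixes the concentration or pressure at which each species is counted in a free energy. I switch the standard state and keep the harmonic treatment. I get a barrier of 27.0 kcal/mol above the reactant at its lowest located minimum, in free energy (harmonic, 1 M) at ωB97M-V/def2-TZVP//B3LYP-D3(BJ)/def2-SVP in the gas phase. I treat the low modes again at that standard state. I land on a barrier of 26.9 kcal/mol above the reactant at its lowest located minimum, in free energy (low modes after Grimme, 1 M) at ωB97M-V/def2-TZVP//B3LYP-D3(BJ)/def2-SVP in the gas phase.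

I move on to the starting point. This is one molecule, so there are no separated partners to count from. Every barrier so far starts from the reactant at its lowest located minimum. The path has a reactant end with a minimum of its own. From that end I read a barrier of 22.1 kcal/mol above the minimum at the reactant end of the path, in electronic energy at ωB97M-V/def2-TZVP//B3LYP-D3(BJ)/def2-SVP in the gas phase.

Last, where does the step lead? The step has a reaction energy of -11.3 kcal/mol between the minima at the two ends of the path, in electronic energy at B3LYP-D3(BJ)/def2-SVP in the gas phase. It shows a reaction energy of -13.2 kcal/mol between the minima at the two ends of the path, in electronic energy at ωB97M-V/def2-TZVP//B3LYP-D3(BJ)/def2-SVP in the gas phase.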